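`C[C:1](=O)[C@:4]1(C)[CH:9]=[CH:3][C:7](c2ccco2)=[CH:2]1`

I begin with the reacting atoms. C4 is a ring carbon that carries a methyl group and an acetyl group, bonded through its carbonyl carbon C1. C9, next to C4, carries one hydrogen, and the furan ring sits on C7. The full drawing is `C[C:1](=O)[C@:4]1(C)[CH:9]=[CH:3][C:7](c2ccco2)=[CH:2]1>>C[C:1](=O)[C@H:9]1[C:4](C)=[CH:2][C:7](c2ccco2)=[CH:3]1`. Five carbons make the ring: C4, C9, C3, C7 and C2. On the right side C1 stands on C9, and C4 keeps its methyl group. So C1-C9 forms and C1-C4 breaks. C4-C2 and C3-C7 each rise to a double bond. C9-C3 and C7-C2 each drop to a single bond.

As drawn, from left to right, this step is a [1,5]-sigmatropic shift of an acyl group around a cyclopentadiene ring.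

How high is the barrier to this shift? How far does the number differ from level to level? I settle the geometries next. The saddle point and the minima on both sides were optimised at B3LYP-D3(BJ)/def2-SVP, and each other level I use is a single point on those geometries. Unless something else is named, an energy here is an electronic energy at B3LYP-D3(BJ)/def2-SVP in the gas phase, and a barrier is counted from the reactant at its lowest located minimum.

I start at the geometry's own level. The calculation arrives at a 19.4 kcal/mol barrier in electronic energy above the reactant at its lowest located minimum at B3LYP-D3(BJ)/def2-SVP in the gas phase. For the two ends of the step I note a reaction energy in electronic energy between the separate, relaxed molecules of the two sides at B3LYP-D3(BJ)/def2-SVP in the gas phase that comes to -2.9 kcal/mol.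

Now I keep the basis set and remove the dispersion term. That leaves a 19.3 kcal/mol barrier in electronic energy above the reactant at its lowest located minimum at B3LYP/def2-SVP//B3LYP-D3(BJ)/def2-SVP in the gas phase. The two ends stand at a reaction energy in electronic energy between the separate, relaxed molecules of the two sides at B3LYP/def2-SVP//B3LYP-D3(BJ)/def2-SVP in the gas phase that comes to -3.5 kcal/mol. At B3LYP-D3(BJ)/def2-SVP, in electronic energy, the D3(BJ) dispersion term moves the barrier, counted from the reactant at its lowest located minimum, by 0.1 kcal/mol, which counts as about the same.

Next I change the basis set and put the dispersion term back. Here I find a 19.5 kcal/mol barrier in electronic energy above the reactant at its lowest located minimum at B3LYP-D3(BJ)/6-31G(d)//B3LYP-D3(BJ)/def2-SVP in the gas phase. The ends of the step show a reaction energy in electronic energy between the separate, relaxed molecules of the two sides at B3LYP-D3(BJ)/6-31G(d)//B3LYP-D3(BJ)/def2-SVP in the gas phase that comes to -3.1 kcal/mol. Set against B3LYP-D3(BJ)/def2-SVP, B3LYP-D3(BJ)/6-31G(d)//B3LYP-D3(BJ)/def2-SVP moves the barrier, counted from the reactant at its lowest located minimum, by 0.1 kcal/mol, which counts as about the same, both in electronic energy in the gas phase.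

I stay on that basis set and remove the dispersion term again. I write down a 19.3 kcal/mol barrier in electronic energy above the reactant at its lowest located minimum at B3LYP/6-31G(d)//B3LYP-D3(BJ)/def2-SVP in the gas phase. Beside it goes a reaction energy in electronic energy between the separate, relaxed molecules of the two sides at B3LYP/6-31G(d)//B3LYP-D3(BJ)/def2-SVP in the gas phase that comes to -3.7 kcal/mol. Set against B3LYP-D3(BJ)/def2-SVP, B3LYP/6-31G(d)//B3LYP-D3(BJ)/def2-SVP moves the barrier, counted from the reactant at its lowest located minimum, by 0.1 kcal/mol, which counts as about the same, both in electronic energy in the gas phase.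

One basis set remains. The calculation has a 19.8 kcal/mol barrier in electronic energy above the reactant at its lowest located minimum at B3LYP-D3(BJ)/def2-TZVP//B3LYP-D3(BJ)/def2-SVP in the gas phase. For the two ends I take a reaction energy in electronic energy between the separate, relaxed molecules of the two sides at B3LYP-D3(BJ)/def2-TZVP//B3LYP-D3(BJ)/def2-SVP in the gas phase that comes to -3.2 kcal/mol. Set against B3LYP-D3(BJ)/def2-SVP, B3LYP-D3(BJ)/def2-TZVP//B3LYP-D3(BJ)/def2-SVP moves the barrier, counted from the reactant at its lowest located minimum, by 0.4 kcal/mol, which counts as about the same, both in electronic energy in the gas phase.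

Last I swap the functional and return to the basis set I began with. This single point yields a 21.6 kcal/mol barrier in electronic energy above the reactant at its lowest located minimum at ωB97X-D/def2-SVP//B3LYP-D3(BJ)/def2-SVP in the gas phase. Its two ends give a reaction energy in electronic energy between the separate, relaxed molecules of the two sides at ωB97X-D/def2-SVP//B3LYP-D3(BJ)/def2-SVP in the gas phase that comes to -2.9 kcal/mol. Set against B3LYP-D3(BJ)/def2-SVP, ωB97X-D/def2-SVP//B3LYP-D3(BJ)/def2-SVP raises the barrier, counted from the reactant at its lowest located minimum, by 2.2 kcal/mol, both in electronic energy in the gas phase.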